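Question: what happens when an alkene carrying two nitrogen groups meets a cis alkene carrying two methyl groups, and how high is the barrier of the step?

One partner, `[CH2:2]=[C:9](N)[NH2:3]`, is an alkene whose carbon C9 bears two nitrogen groups: a plain amino group and the amino group of N3, which carries the hydrogen H3. The other alkene carbon of this partner, C2, is an unsubstituted methylene end. The second partner, `C/[CH:1]=[CH:8]\C`, is a cis alkene in which C1 and C8 each carry one methyl group and one hydrogen.

The reaction as drawn is `N[C:9](=[CH2:2])[NH2:3].C/[CH:1]=[CH:8]\C>>[H]/[N:3]=[C:9](\N)[CH2:2][CH:8](C)[CH2:1]C`.

The drawing fixes what must change. C8-C2 forms and C1-H3 forms, while N3-H3 breaks. C9-N3 rises to a double bond, C9-C2 drops to a single bond, and C8-C1 drops to a single bond. In the product C8 carries a methyl group and an ethyl group built from C1, C2 is a methylene link between C9 and C8, and N3 keeps one hydrogen. The reacting atoms C1, H3, N3, C9, C2 and C8 form a ring of six atoms at the transition state.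

What should the structures alone lead one to expect? The forecaster reasoned that the two amino groups on C9 would make C2 strongly electron rich. It reasoned that the C8-C2 bond should form ahead of the hydrogen shift, and that the passage of H3 from N3 to C1 would come only then. The forecaster argued that a plain dialkyl alkene with no withdrawing substituent would be a poor partner. It reasoned that nothing on the butene side would pull electrons or stabilise a developing charge. The forecaster thought that breaking N3-H3 within a six-atom cycle should be costly, and it expected a high barrier. It reasoned that the bond changes would be coupled through the one cycle, so it expected a single stage through one transition state with no resting intermediate. The forecaster judged that bond making and bond breaking should both stand midway at the saddle point, and it expected a central transition state.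

Now the calculation. What follows is electronic energy at B3LYP-D3(BJ)/def2-SVP in the gas phase wherever nothing else is named, with each barrier counted from the complex of the two partners. The charges are IAO charges and the bond orders are of Wiberg's kind, in the IAO basis.

The three bonds to watch along the path are C1-H3, C8-C2 and N3-H3. Where do their atoms stand near the start of the stretch?

At 1% of the stretch of the path in which the bonds change the electronic energy at B3LYP-D3(BJ)/def2-SVP in the gas phase is 12.9 kcal/mol above the complex of the two partners, with C1-H3 at 2.09 Å (bond order 0.04), C8-C2 at 2.61 Å (0.06), N3-H3 at 1.03 Å (0.87).

What do the same three bonds look like at the top of the profile?

At 48% of that stretch the energy is 28.7 kcal/mol, with C1-H3 at 1.51 Å (bond order 0.33), C8-C2 at 2.11 Å (0.47), N3-H3 at 1.20 Å (0.57).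

The point at 48% of that stretch is not the path's end: its energy stands 52.9 kcal/mol above the minimum at the product end of the path. The step as drawn comes with a -24.2 kcal/mol reaction energy in electronic energy between the minima at the two ends of the path at B3LYP-D3(BJ)/def2-SVP in the gas phase.

Where does the saddle point lie? The transition state comes at 48% of the stretch of the path in which the bonds change. The climb to it comes out as a 28.7 kcal/mol barrier in electronic energy above the complex of the two partners at B3LYP-D3(BJ)/def2-SVP in the gas phase. Beside it stands a 35.5 kcal/mol barrier in electronic energy above the complex of the two partners at ωB97M-V/def2-TZVP//B3LYP-D3(BJ)/def2-SVP in the gas phase.

On the height: the blind forecast of 34.0 kcal/mol for the barrier in electronic energy above the complex of the two partners at B3LYP-D3(BJ)/def2-SVP in the gas phase was 5.3 kcal/mol too high. The blind forecast that the transition state would be central holds: judged by how far the bond changes have come, the transition state is central.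

How do the three bonds compare in their timing? Each has its own mark on the path: C8-C2 reaches half of its change at 49% of the stretch of the path in which the bonds change, N3-H3 reaches half of its change at 52% of that stretch, and C1-H3 reaches half of its change at 53% of that stretch. The blind forecast that C8-C2 would change before N3-H3 along the path stays open: the calculation does not settle it.

Regarding the form of the path as a whole, the forecast that the path would run in one stage holds: the path runs in one stage.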